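`Fc1ccc([C:3]#[N+:8][N-:7][CH:1]=[CH2:2])cc1`

The bonds that have to be made and broken between C1, C2, C3, N7 and N8 stand in the drawn reaction `Fc1ccc([C:3]#[N+:8][N-:7][CH:1]=[CH2:2])cc1>>Fc1ccc([C:3]2=[N:8][N:7]=[CH:1][CH2:2]2)cc1`. As drawn, from left to right, this step is a 1,5-electrocyclisation of an N-vinyl nitrile imine. The reactant is one open-chain molecule with five atoms in a row: C3, N8, N7, C1, C2. At one end of this row stands C3, a carbon with no hydrogen, which carries a phenyl ring with a fluorine at the para position and is joined by a triple bond to N8. N8 bears a formal positive charge and is bonded to N7, which bears a formal negative charge and no hydrogen. N7 holds the vinyl group through C1. C1 carries one hydrogen and is joined by a double bond to C2, the methylene end of the row. The two ends of the row, C3 and C2, are unbonded in the reactant. Joining them is the one bond that has to be made: C3-C2 forms. As drawn, no bond has to be broken; the other changes are changes of order between atoms that remain bonded. C3-N8 drops from a triple to a double bond. C1-C2 drops to a single bond. N7-C1 rises to a double bond. The phenyl ring and its fluorine are drawn alike on both sides, and each carbon of the row keeps its hydrogens. The product carries no formal charges, and what is new in it is a five-membered ring of three carbons and two neighbouring nitrogens. C3 now bears the fluorophenyl ring as a ring carbon, and C2 stands as a ring methylene between C1 and C3. B3LYP-D3(BJ)/def2-SVP for energies, geometries and harmonic frequencies alike, an ideal gas at 298.15 K and 1 atm; in this class one molecule passes through the saddle point, and barriers count from the reactant at its lowest located minimum. From electronic to Gibbs free energy a barrier adds three changes: zero-point energy, thermal enthalpy, and entropy times minus the temperature. 17.0 kcal/mol in electronic energy, 18.2 kcal/mol in free energy: a correction of +1.2 kcal/mol. By itself the entropy term is +2.6 kcal/mol: on one molecule's way to the saddle point, translation and nearly all rotation stay as they were. 99 reactions counted for the class: a median correction of +0.7 kcal/mol, four in five between -0.1 kcal/mol and +1.2 kcal/mol; here it lies at the upper end of that range. A margin of 0.8 kcal/mol around the electronic barrier plus 0.7 kcal/mol took in at least four in five of these reactions: keep it for a further reaction. Here: 17.0 kcal/mol plus 0.7 kcal/mol makes 17.7 kcal/mol, against 18.2 kcal/mol computed: 0.5 kcal/mol apart, inside the margin.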